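The groups on the reacting atoms can be read directly from the drawn reaction: `[CH3:6][OH:4].COC[C:3](c1ccc(C(F)(F)F)cc1)=[O:2]>>[CH2:6]=[O:4].COC[C@@H:3](c1ccc(C(F)(F)F)cc1)[OH:2]`. The step drawn here, read from left to right, is an uncatalysed transfer of two hydrogens from an alcohol to a carbonyl group. The alcohol is methanol: C6 carries three hydrogens, H6 among them, and a single bond to O4, and O4 carries H4. The carbonyl partner is a ketone. Its carbonyl carbon, C3, is double-bonded to O2 and carries two carbon groups. One is a methoxymethyl group, joined to C3 through its methylene carbon, with the ether oxygen bonded to that methylene carbon. The other is a benzene ring bonded directly to C3, with a trifluoromethyl group at the ring position para to C3. In the ketone, C3 and O2 carry no hydrogen. Four bonds to hydrogen change. H6 passes from C6 to C3: H6-C6 breaks and H6-C3 forms. H4 passes from O4 to O2: O4-H4 breaks and H4-O2 forms. On the methanol side, C6-O4 rises to a double bond, and the product is formaldehyde, with two hydrogens on C6. On the ketone side, C3-O2 drops to a single bond. The second product is an alcohol in which C3 bears four different groups: the former H6, the hydroxyl oxygen O2, the methoxymethyl group and the substituted benzene ring. C3 is drawn there as a stereocentre with one configuration. Barriers are heights above the separated molecules; the barriers told here are electronic energies, all at B3LYP-D3(BJ)/def2-SVP; the geometries are those optimised in the gas phase, and a solvent model enters by single-point energies on them. This step's barrier stands at 25.6 kcal/mol in a conductor-like polarizable continuum model of acetonitrile and at 24.8 kcal/mol in the SMD (solvation model based on density) continuum model of acetonitrile: the change of model shifts the barrier by -0.8 kcal/mol. With 249 steps of this class counted, the shift of the barrier has -0.8 kcal/mol as its median and -1.0 kcal/mol to -0.5 kcal/mol as the span of eight in ten; this step, itself counted, lies within that span. For a further step that belongs to this class, take 0.8 kcal/mol off its barrier in the conductor-like model of acetonitrile to estimate the one in the SMD model of acetonitrile; the margin that goes with the estimate is 0.3 kcal/mol, the span's greatest distance from the median; what the margin covers is the shift's spread among the counted steps, not a model's error. Put to this step, the rule gives 25.6 kcal/mol less 0.8 kcal/mol, or 24.8 kcal/mol: to the tenth the barrier computed in the SMD model of acetonitrile; without the 0.8 kcal/mol of the rule the gap is 0.8 kcal/mol. On the same geometries the more reliable ωB97M-V/def2-TZVP puts this step's gas-phase barrier 8.6 kcal/mol higher than B3LYP-D3(BJ)/def2-SVP does.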